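On seeing `O=[CH:8]/[N:6]=[CH:4]/O` beside its two products, `O[C:4]#[N:6]` and `O=[CH2:8]`, the forecaster thought of a hydrogen shift coupled to the cleavage of a sigma bond. The drawn structures allow that reading. H4 sits on C4 in the reactant and on C8 in the product, C8 and N6 end up in separate molecules, and the atoms C4, N6, C8 and H4 close a ring of four atoms at the transition state. The C8-H4 bond forms, while the C4-H4 bond breaks and the C8-N6 bond breaks.

The forecaster reasoned that a hydrogen bridging two carbon atoms across so small a ring would sit at angles remote from linear. It thought that this geometry should be costly. It also argued that the link from the formyl carbon to the nitrogen would carry some double-bond character from the neighbouring carbonyl group and the nitrogen lone pair, and that this should add to the cost of cleaving it. The hydroxyl group on C4 was expected to help by feeding electron density into the developing triple bond, and the carbonyl oxygen on C8 was expected to make that carbon a reasonable acceptor for the migrating hydrogen. In the forecaster's view neither effect could offset the cost of the small ring, and a high barrier was expected. For the geometry, the forecaster pictured the hydrogen roughly midway between its two carbon atoms, with a forming bond that should be somewhat stretched relative to an ordinary bond from carbon to hydrogen. The bond from C8 to N6 was expected to be stretched but still partly intact. The forecaster concluded that making and breaking would both stand near their midpoint, and that the transition state should accordingly be central.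

Geometry comes before energy in the computed results. The optimised saddle point has a C8-H4 distance of 1.41 Å at the transition state, against a C8-H4 distance of 1.11 Å at the product end of the path. The blind forecast of 1.45 Å for C8-H4 at the transition state was 0.04 Å too long, which counts as a hit. The departing hydrogen is found with a C4-H4 distance of 1.37 Å. For the cleaving skeleton bond, the starting value is a C8-N6 distance of 1.40 Å at the reactant end of the path, and the saddle point shows a C8-N6 distance of 2.02 Å at the transition state. On that separation, the forecast of 1.85 Å for C8-N6 was 0.17 Å too short.

The motion along the reaction coordinate is characterised by a single imaginary frequency of 1120i cm-1. Within that mode, C8-H4 makes up 47% of the stretching of the three forming and breaking bonds in the imaginary mode, and C4-H4 makes up 49% of the stretching of the three forming and breaking bonds in the imaginary mode.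

How high does the saddle point lie? As a convention for what comes next, energies are given in electronic energy at B3LYP-D3(BJ)/def2-SVP in the gas phase, unless something else is named, and a barrier is counted from the minimum at the reactant end of the path. In the calculation, the barrier in electronic energy above the minimum at the reactant end of the path in the gas phase, always with the saddle point and the minima on both sides as optimised at B3LYP-D3(BJ)/def2-SVP, comes to 87.5 kcal/mol at B3LYP-D3(BJ)/def2-SVP, 87.8 kcal/mol at M06-2X/def2-TZVP and 87.6 kcal/mol at ωB97M-V/def2-TZVP. The blind forecast of 55.0 kcal/mol for the barrier in electronic energy above the minimum at the reactant end of the path at B3LYP-D3(BJ)/def2-SVP in the gas phase was 32.5 kcal/mol too low. The fragmentation itself carries a reaction energy of 27.9 kcal/mol in electronic energy between the minima at the two ends of the path at B3LYP-D3(BJ)/def2-SVP in the gas phase.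

What remains is the extent of bond change at the saddle point. For this, bond orders are Wiberg bond orders in the IAO basis and charges are IAO charges. By that analysis C8-H4 has covered 44% of the way to its product bond order at the transition state, and C8-N6 has covered 66% of the way to its product bond order. Over the set, on average the three forming and breaking bonds stand at 56% of their change in bond order. As to the location of the saddle point along the path, the blind forecast that the transition state would be central holds: this is a central transition state.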